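Question: when this amine borane meets this imine, which bonds change between which atoms, and what barrier does the step have?

Answer: in `[BH3-:8][NH3+:7]`, B8 bears H8 and two other hydrogens, N7 bears H7 and two other hydrogens, and a single bond joins B8 to N7, with a formal negative charge on boron and a formal positive charge on nitrogen. In `C[C:9](C)=[N:5]c1ccccc1Cl`, C9 bears two methyl groups and is joined by a double bond to N5. N5 bears a phenyl ring, and the chlorine of that ring stands on the ring carbon next to the one bonded to N5. Neither C9 nor N5 carries a hydrogen, and this molecule has no formal charges. The reaction as drawn is `[BH3-:8][NH3+:7].C[C:9](C)=[N:5]c1ccccc1Cl>>[BH2:8][NH2:7].C[CH:9](C)[NH:5]c1ccccc1Cl`. As drawn, from left to right, this step is a transfer of two hydrogens from an amine borane to an imine.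

Four atoms besides the two hydrogens take part: the neighbours B8 and N7 in one molecule, the neighbours C9 and N5 in the other. H7 starts on N7 and ends on N5: H7-N7 breaks and H7-N5 forms. H8 starts on B8 and ends on C9: B8-H8 breaks and H8-C9 forms. Two bonds form and two break, all in the same step, and C9-N5 drops to a single bond. No bond to the methyl groups or to the chlorophenyl ring changes. The new bonds leave an amine on the right, its N5 bearing the former H7 and its C9 bearing the former H8. In the other product, B8 and N7 each bear two hydrogens, and neither has a formal charge.

The geometries come from B3LYP-D3(BJ)/def2-SVP; the barriers, electronic energies in the gas phase, count from the separated molecules. Between B3LYP/def2-SVP and B3LYP-D3(BJ)/def2-SVP this step's barrier moves by -8.2 kcal/mol: from 14.6 kcal/mol to 6.4 kcal/mol. The class's own record, 44 steps computed alike: a median move of -7.4 kcal/mol, eight of ten from -8.0 kcal/mol to -6.5 kcal/mol: this step lies under the lower end of that span. Add the class's median to a barrier at B3LYP/def2-SVP: in eight of ten or more of these steps the sum lay within 0.9 kcal/mol of the barrier at B3LYP-D3(BJ)/def2-SVP; on a next step of the class allow for as much. Tried on this step: 7.2 kcal/mol expected, 6.4 kcal/mol found at B3LYP-D3(BJ)/def2-SVP: off by 0.8 kcal/mol, inside the allowance. This step's barrier is better taken from ωB97M-V/def2-TZVP, which on the same geometries gives 14.4 kcal/mol.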